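How high is the barrier when the amide in this compound turns? Here is the drawing: `CC(C)(C)c1ccc(S(=O)(=O)N2CCN([C@H:6](C)[C:4]([N:1]3[CH2:3]c4ccccc4[CH2:5]3)=[O:2])CC2)cc1`. A neural network potential named OrbMol v2 yielded the structures and energies. Start at the far end, where a benzene ring carries a tertiary butyl group and a sulfonyl group. The sulfur sits on one nitrogen of a piperazine ring, and the other nitrogen of that ring holds C6. C6 also bears a methyl group and is bonded to C4, the carbonyl carbon with O2. C4 is bonded to N1, which sits in a five-membered ring fused to a second benzene ring. C3 and C5, the two methylene carbons of that ring, are the groups beside N1. The motion is a rotation about the carbon-nitrogen bond of a tertiary amide. The drawing leaves several things open. Which of C3 and C5 faces O2 at each end of the turn? Where do those carbons go on the way over? Does N1 keep its bonds in one plane? How far does C4-N1 stretch? Do the other bonds at C4 respond?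

C3 and C5 trade places: C3 is on the side of O2 before the turn, C5 after the turn. At the transition state C3 and C5 straddle the carbonyl plane and lean toward O2. Before the turn the torsion angle O2-C4-N1-C5 is about -175°, at the transition state 50°, after the turn about 5°. Before the turn the torsion angle O2-C4-N1-C3 is about 10°, at the transition state -75°, after the turn about -175°. The total of the bond angles around N1 goes from 360° before the turn to about 335° at the saddle and to 360° after the turn. Before the turn C4-N1 is 1.36 Å, at the saddle point 1.43 Å, after the turn 1.35 Å. C4-O2 goes from 1.22 Å through 1.21 Å at the transition state to 1.22 Å. C4-C6 runs from 1.53 Å before the turn to 1.52 Å at the transition state and to 1.53 Å after the turn. OrbMol v2 approximates ωB97M-V in def2-TZVPD. That leaves the energies along the path. The scale is gas-phase electronic energy, from the first minimum. The calculation yields an 18.2 kcal/mol barrier for the turn. The path was traced from a single initial conformer. End minus start comes to 0.1 kcal/mol, and the two count as level. Only one of the two paths over the top was computed.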